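`[CH3:3][OH:9].Fc1cc(F)cc([C:6](C(F)F)=[O:2])c1`

Look at what has to be made and broken. Two bonds form, H3-C6 and H9-O2, and two bonds break, H3-C3 and O9-H9, in this reaction as drawn: `[CH3:3][OH:9].Fc1cc(F)cc([C:6](C(F)F)=[O:2])c1>>[CH2:3]=[O:9].Fc1cc(F)cc([C@@H:6](C(F)F)[OH:2])c1`. The step drawn here, read from left to right, is an uncatalysed transfer of two hydrogens from an alcohol to a carbonyl group.

Take the left-hand side apart with me. You have the alcohol `[CH3:3][OH:9]`: C3 is bonded to O9 and carries H3, and O9 carries H9. Next to it stands the carbonyl compound `[O:2]=[C:6](c1cc(F)cc(F)c1)C(F)F`: C6 is double-bonded to O2, and C6 also carries a difluoromethyl group and a phenyl ring with two fluorine atoms on it.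

Now the right-hand side. C3 and O9 come out as `[CH2:3]=[O:9]`. C3-O9 rises to a double bond. C6 and O2 come out inside `[OH:2][C@@H:6](c1cc(F)cc(F)c1)C(F)F`, where the former H3 sits on C6 and the former H9 on O2. C6-O2 drops to a single bond, and C6 is drawn as a stereocentre with four different groups. So H3 travels from C3 to C6, and H9 travels from O9 to O2. Count the heavy atoms on each side and you find the same skeletons: the two partners stay separate molecules, and only H3 and H9 pass between them.

The drawing gives you the two ends and nothing of the way between them, so you need numbers for that. Two conventions come before we go on. By bond order is meant the Wiberg bond order in the IAO basis, by charge the IAO charge. Unless something else is named, an energy here is an electronic energy at B3LYP-D3(BJ)/def2-SVP in the gas phase, and a barrier is counted from the complex of the two partners.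

Now follow the path from the reactant end, with your eye on H3 and H9: at 4% of the stretch of the path in which the bonds change the electronic energy at B3LYP-D3(BJ)/def2-SVP in the gas phase is 12.4 kcal/mol above the complex of the two partners, with H3-C6 at 1.95 Å (bond order 0.05), H9-O2 at 1.62 Å (0.11), H3-C3 at 1.11 Å (0.90), O9-H9 at 0.97 Å (0.77).

Where does the transition state lie? The transition state lies at 49% of the stretch of the path in which the bonds change. Go there and look at C6, O2, C3 and O9, the four heavy atoms that hold H3 and H9: at 49% of the stretch of the path in which the bonds change the electronic energy at B3LYP-D3(BJ)/def2-SVP in the gas phase is 32.0 kcal/mol above the complex of the two partners, with H3-C6 at 1.34 Å (bond order 0.45), H9-O2 at 1.18 Å (0.45), H3-C3 at 1.34 Å (0.46), O9-H9 at 1.20 Å (0.42).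

Is that point early, central or late? Judged by how far the bond changes have come at the transition state, 52% on average (under 40% early, over 60% late), the transition state is central; the per cent of the stretch says where it lies on the way, which is another measure. How do the four bonds compare there? H3-C6, H9-O2, H3-C3 and O9-H9 are about equally far along at the transition state. The path has a single stage.

How high is that saddle point? The calculation gives a barrier in electronic energy above the complex of the two partners at B3LYP-D3(BJ)/def2-SVP in the gas phase that comes to 32.0 kcal/mol. Beside it stands a barrier in electronic energy above the complex of the two partners at ωB97M-V/def2-TZVP//B3LYP-D3(BJ)/def2-SVP in the gas phase that comes to 36.2 kcal/mol.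

At 49% of the stretch of the path in which the bonds change the path is not yet at its end: the energy there lies 28.6 kcal/mol above the minimum at the product end of the path. The calculation finds a 3.4 kcal/mol reaction energy in electronic energy between the minima at the two ends of the path at B3LYP-D3(BJ)/def2-SVP in the gas phase.

Do H9-O2 and H3-C6 change together, or one after the other? Along the path H9-O2 and H3-C6 change together.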